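`[H]/[O+]=[CH:8]/[C-:7]=[NH+:9]\[CH-:4]C`

Let us draw the ring in which the bonds change: at the saddle point the reacting atoms C4, N9, C7, C8 and H8 close a ring of five atoms, and the hydrogen travels across it. Here is the whole step, `[H]/[O+]=[CH:8]/[C-:7]=[NH+:9]\[CH-:4]C>>C[CH2:4][NH:9][C:7]#[C:8]O`.

We read the reactant `[H]/[O+]=[CH:8]/[C-:7]=[NH+:9]\[CH-:4]C` as drawn. H8 sits on C8, the carbon that also carries the protonated oxygen. C8 is bonded to C7, C7 to N9, and N9 to C4, which bears a formal negative charge and a methyl group. In the product `C[CH2:4][NH:9][C:7]#[C:8]O` the hydrogen stands on C4, which has become a plain methylene carbon of an ethyl group. So one bond breaks, C8-H8, and one new bond, C4-H8, forms. Along the chain the drawing changes too: the C8-C7 link is drawn as a triple bond in the product, with the hydroxyl group now singly bonded at its end, the C7-N9 double bond drops to a single bond, and all the formal charges are gone.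

The saddle point and the minima on both sides of it are optimised at B3LYP-D3(BJ)/def2-SVP; every other level is a single point on those geometries. Two things are open, then. How high is the climb for moving H8 across this ring? And how much does that height move when we change the level and keep the geometries?

Before we write an energy on the board we fix our convention: barriers are counted from the minimum at the reactant end of the path; unless something else is named they are given in electronic energy, in the gas phase, at B3LYP-D3(BJ)/def2-SVP.

Now the barriers, one level after another: on the geometries optimised at B3LYP-D3(BJ)/def2-SVP, the saddle point's and those of the minima on both sides, the barrier in electronic energy above the minimum at the reactant end of the path in the gas phase comes to 28.5 kcal/mol at B3LYP-D3(BJ)/def2-SVP, 29.2 kcal/mol at B3LYP/def2-SVP, 31.1 kcal/mol at M06-2X/def2-TZVP and 28.2 kcal/mol at ωB97M-V/def2-TZVP.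

The reaction energies get a line of their own on the board. At the geometry's own level we find a reaction energy of -16.1 kcal/mol in electronic energy between the minima at the two ends of the path at B3LYP-D3(BJ)/def2-SVP in the gas phase. With the dispersion term left out we have a reaction energy of -16.6 kcal/mol in electronic energy between the minima at the two ends of the path at B3LYP/def2-SVP//B3LYP-D3(BJ)/def2-SVP in the gas phase. Next comes a reaction energy of -21.4 kcal/mol in electronic energy between the minima at the two ends of the path at M06-2X/def2-TZVP//B3LYP-D3(BJ)/def2-SVP in the gas phase. The fourth entry is a reaction energy of -19.9 kcal/mol in electronic energy between the minima at the two ends of the path at ωB97M-V/def2-TZVP//B3LYP-D3(BJ)/def2-SVP in the gas phase.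

What remains is to set each barrier against that of the geometry's own level, in the same order. As for the dispersion term, at B3LYP-D3(BJ)/def2-SVP, in electronic energy, the D3(BJ) dispersion term moves the barrier, counted from the minimum at the reactant end of the path, by 0.7 kcal/mol, which counts as about the same. For the next level on our board, going from B3LYP-D3(BJ)/def2-SVP to M06-2X/def2-TZVP//B3LYP-D3(BJ)/def2-SVP, in electronic energy in the gas phase, raises the barrier, counted from the minimum at the reactant end of the path, by 2.6 kcal/mol. And for the fourth one, going from B3LYP-D3(BJ)/def2-SVP to ωB97M-V/def2-TZVP//B3LYP-D3(BJ)/def2-SVP, in electronic energy in the gas phase, moves the barrier, counted from the minimum at the reactant end of the path, by 0.3 kcal/mol, which counts as about the same.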